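Take the reaction as drawn: `C/[N:2]=[C:9](\N)C[CH:8]=O>>C[N:2]1[C:8](=O)C[C@@H:9]1N`. Read the left side with me. N2 carries a methyl group and is joined by a double bond to C9. C9 also carries an amino group and a methylene group. That methylene group links C9 to C8, the carbon of an aldehyde group, and H8 is the hydrogen on C8. Now look at the right side. The product holds a four-membered ring with one nitrogen in it, and the ring carries a carbonyl group. What must change? C8-N2 and C9-H8 form, C8-H8 breaks, and C9-N2 drops to a single bond. So H8 has to travel from C8 to C9, and N2 ends up bonded to C8.

What would a forecaster make of this from the structures alone? The forecaster pictured a hydride shift from the aldehyde group to C9, coupled to ring closure. The forecaster reasoned that two flanking nitrogens would make C9 a reluctant hydride acceptor. It thought that an aldehyde hydrogen would be a weak hydride donor. The new four-membered ring should also be compressed and hard to reach. The forecaster concluded that the step would be difficult. Addition of the N2 lone pair to C8 was thought to be the easiest motion. The forecaster expected that this addition would make C9 a better hydride acceptor. It expected C8-N2 to change before C8-H8. The transition state would then be late, with the hydrogen in flight. The path should run in two stages, ring closure and then hydride shift.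

Now we walk the path, and two conventions come along. Unless something else is named, an energy here is an electronic energy at B3LYP-D3(BJ)/def2-SVP in the gas phase, and a barrier is counted from the minimum at the reactant end of the path. The bond orders are of Wiberg's kind, in the IAO basis. Put your eye on C8-N2 and C9-H8: at 26% of the stretch of the path in which the bonds change the electronic energy at B3LYP-D3(BJ)/def2-SVP in the gas phase is 32.7 kcal/mol above the minimum at the reactant end of the path, with C9-H8 at 2.40 Å (bond order 0.01), C8-N2 at 1.88 Å (0.36), C8-H8 at 1.13 Å (0.88).

Where does the transition state lie? The transition state lies at 70% of the stretch of the path in which the bonds change. The blind forecast that the transition state would be late does not hold: judged by how far the bond changes have come at the transition state, 50% on average (under 40% early, over 60% late), the transition state is central; the per cent of the stretch says where it lies on the way, which is another measure.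

How high is that saddle? The climb comes out as a 77.2 kcal/mol barrier in electronic energy above the minimum at the reactant end of the path at ωB97M-V/def2-TZVP//B3LYP-D3(BJ)/def2-SVP in the gas phase. Beside it stands a 75.5 kcal/mol barrier in electronic energy above the minimum at the reactant end of the path at B3LYP-D3(BJ)/def2-SVP in the gas phase. The blind forecast of 42.0 kcal/mol for the barrier in electronic energy above the minimum at the reactant end of the path at B3LYP-D3(BJ)/def2-SVP in the gas phase was 33.5 kcal/mol too low.

Do the bonds change together or one after the other? C8-N2 reaches half of its change at 54% of the stretch of the path in which the bonds change; C8-H8 reaches half of its change at 67% of that stretch; C9-H8 reaches half of its change at 77% of that stretch. The blind forecast that C8-N2 would change before C8-H8 along the path has the numbers leaning in its favour: they put C8-N2 ahead, though not by enough on every measure for a firm call. The forecast that the path would run in two stages does not hold: the path has a single stage.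

Now turn to C8-H8 and C9-H8 again: at 74% of the stretch of the path in which the bonds change the electronic energy at B3LYP-D3(BJ)/def2-SVP in the gas phase is 74.1 kcal/mol above the minimum at the reactant end of the path, with C9-H8 at 1.75 Å (bond order 0.34), C8-N2 at 1.55 Å (0.80), C8-H8 at 1.72 Å (0.24). At 74% of that stretch the path is not yet at its end: the energy there lies 79.3 kcal/mol above the minimum at the product end of the path. The calculation gives a -5.2 kcal/mol reaction energy in electronic energy between the minima at the two ends of the path at B3LYP-D3(BJ)/def2-SVP in the gas phase.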